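I begin with the step itself: `[Pd:6]([Cl:1])(<-[P:3](C(C)(C)C)(C(C)(C)C)c1ccccc1-c1ccccc1)[C@@H:2]([CH2:4]c1c(O)c(cc(c1)F)/C=N/NC(CCc1ccc(cc1)F)=O)C(=O)OC>>[PdH:6]<-1(<-[P:3](C(C)(C)C)(c2ccccc2-c2ccccc2)C(C)(C)C)([Cl:1])<-[CH:4](=[CH:2]1C(=O)OC)c1c(c(cc(c1)F)/C=N/NC(CCc1ccc(cc1)F)=O)O` As drawn, Pd6-H4 forms, and C4-H4 breaks; C4 joins Pd6 as part of the bound alkene. What happens here is the loss of a beta hydrogen from a palladium alkyl to the metal. I read the chain next: C2 carries a methyl ester, and C4 carries a ring with a fluorine, a hydroxyl and a hydrazone side chain. The origin of the energies and structures is OrbMol v2, a neural network potential. What sits on the metal? In the starting complex Pd6 carries a biphenylyl di-tert-butylphosphine and chloride. Is H4 touching anything beyond C4 at the start? The drawing leaves it out, but at the start H4 and C4 are already held by Pd6, an agostic contact. How do the ligands stand around Pd6? At the start C2 stands across Pd6 from P3, at the end the former H4 from Cl1; forms with the ligands rearranged were not examined. How does the alkene come out? At the end the two groups on the bound alkene stand on opposite sides of the double bond.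

Now I follow the shape through the three points. Has the hydrogen left C4 by the top? In the starting form C4-H4 is 1.20 Å, at the top of the barrier 1.68 Å. Has it reached the metal there? At the top of the barrier Pd6-H4 is 1.55 Å, in the final form 1.52 Å. What does C4 do meanwhile? Pd6-C4 runs from 2.31 Å in the starting form to 2.26 Å at the top of the barrier. What happens to the bond from Pd6 to C2? In the starting form Pd6-C2 is 2.04 Å, at the top of the barrier 2.14 Å, in the final form 2.31 Å. Does C2-C4 turn into the alkene? In the starting form C2-C4 is 1.48 Å, at the top of the barrier 1.40 Å, in the final form 1.36 Å. What does the phosphine do? At the top of the barrier Pd6-P3 stands at 2.34 Å; it is 2.40 Å in the starting form and 2.29 Å in the final form. And the chloride? Pd6-Cl1 passes from 2.34 Å through 2.39 Å at the top of the barrier to 2.43 Å.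

OrbMol v2 was fitted to ωB97M-V/def2-TZVPD; a small network trained at this level on like steps corrected its electronic energies. I turn to the energies now, and I take the forward climb first. Gas-phase electronic energy is meant, counted from the starting minimum. I find a barrier of 4.3 kcal/mol. The barrier comes from one starting conformer. Where does the step end? The second minimum sits 2.5 kcal/mol above the first. What do I keep in mind when I read these numbers? In one direction, forward or back, the barrier is near the error of the method. And what about the moving hydrogen? Zero-point energy is not part of the electronic energies, and a hydrogen moves in this step.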